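Start with what the drawing settles. The reactant `[O:7]=[C:2]1[O:5][C:8](C(F)(F)F)=[C:9](c2ccco2)[C:4]1=[O:1]` is a five-membered ring. C8 carries the trifluoromethyl group and C9 carries the furan ring, and these two carbons are joined by a double bond. C4 and C2 each carry a carbonyl oxygen, O1 on C4 and O7 on C2. C2 stands between C4 and the ring oxygen O5, and O5 is bonded to C8.

What happens to these atoms? The step as drawn is `FC(F)(F)[C:8]1=[C:9](c2ccco2)[C:4](=[O:1])[C:2](=[O:7])[O:5]1>>[O+:7]#[C-:2].FC(F)(F)[C:8](=[O:5])[C:9](c1ccco1)=[C:4]=[O:1]`. The step drawn here, read from left to right, is a loss of carbon monoxide from a furan-2,3-dione to an alpha-oxoketene. Two bonds break, O5-C2 and C2-C4, and C2 departs with O7 as `[C-]#[O+]`. What remains is `[O:1]=[C:4]=[C:9]([C:8](=[O:5])C(F)(F)F)c1ccco1`. In it O5-C8 rises to a double bond, C4-C9 rises to a double bond and C9-C8 drops to a single bond.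

What should such a change cost? The forecaster reasoned that the trifluoromethyl group on C8 would leave the developing carbonyl at C8 less stabilized and raise the barrier slightly. It reasoned that the furan ring on C9 would conjugate with the forming ketene and stabilize both the transition state and the product. The forecaster argued that the very strong carbon-oxygen triple bond of the departing molecule should help. The forecaster judged that two sigma bonds broken for one new pi bond and one cumulated pi bond should leave the step uphill in electronic energy.

Before any energy can mean something, its terms have to be named: barriers are counted from the reactant at its lowest located minimum; unless something else is named they are given in electronic energy, in the gas phase, at ωB97M-V/def2-TZVP//B3LYP-D3(BJ)/def2-SVP. How high is the saddle point, then? The climb comes out as a 28.4 kcal/mol barrier in electronic energy above the reactant at its lowest located minimum at ωB97M-V/def2-TZVP//B3LYP-D3(BJ)/def2-SVP in the gas phase. The blind forecast of 33.0 kcal/mol for the barrier in electronic energy above the reactant at its lowest located minimum at ωB97M-V/def2-TZVP//B3LYP-D3(BJ)/def2-SVP in the gas phase was 4.6 kcal/mol too high.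

Does that height depend on the method used for the energy? On the geometries optimised at B3LYP-D3(BJ)/def2-SVP, the saddle point's and those of the minima on both sides, the barrier in electronic energy above the reactant at its lowest located minimum in the gas phase comes to 30.9 kcal/mol at B3LYP-D3(BJ)/def2-SVP, 29.9 kcal/mol at B3LYP/6-31G(d), 29.4 kcal/mol at B3LYP-D3(BJ)/6-31G(d), 34.6 kcal/mol at ωB97X-D/def2-SVP and 28.4 kcal/mol at ωB97M-V/def2-TZVP. How far does each of these move the number from the level of the geometries? Taken in turn, set against B3LYP-D3(BJ)/def2-SVP, B3LYP/6-31G(d)//B3LYP-D3(BJ)/def2-SVP moves the barrier, counted from the reactant at its lowest located minimum, by 1.0 kcal/mol, which counts as about the same, both in electronic energy in the gas phase. Next, set against B3LYP-D3(BJ)/def2-SVP, B3LYP-D3(BJ)/6-31G(d)//B3LYP-D3(BJ)/def2-SVP lowers the barrier, counted from the reactant at its lowest located minimum, by 1.5 kcal/mol, both in electronic energy in the gas phase. The third case: set against B3LYP-D3(BJ)/def2-SVP, ωB97X-D/def2-SVP//B3LYP-D3(BJ)/def2-SVP raises the barrier, counted from the reactant at its lowest located minimum, by 3.7 kcal/mol, both in electronic energy in the gas phase.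

Does a surrounding medium change the height? Going from the gas phase to a conductor-like polarizable continuum model of acetonitrile at B3LYP-D3(BJ)/def2-SVP, in electronic energy, raises the barrier, counted from the reactant at its lowest located minimum, by 1.2 kcal/mol. With a second model of that medium, going from the gas phase to the SMD (solvation model based on density) continuum model of acetonitrile at B3LYP-D3(BJ)/def2-SVP, in electronic energy, raises the barrier, counted from the reactant at its lowest located minimum, by 2.3 kcal/mol. In the other medium, going from the gas phase to a conductor-like polarizable continuum model of toluene at B3LYP-D3(BJ)/def2-SVP, in electronic energy, moves the barrier, counted from the reactant at its lowest located minimum, by 0.7 kcal/mol, which counts as about the same. With its second model, going from the gas phase to the SMD (solvation model based on density) continuum model of toluene at B3LYP-D3(BJ)/def2-SVP, in electronic energy, raises the barrier, counted from the reactant at its lowest located minimum, by 1.6 kcal/mol.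

Where does the step lead? The path closes with a reaction energy of 19.9 kcal/mol in electronic energy between the minima at the two ends of the path at B3LYP-D3(BJ)/def2-SVP in the gas phase. The same minima show a reaction energy of 11.0 kcal/mol in electronic energy between the minima at the two ends of the path at ωB97M-V/def2-TZVP//B3LYP-D3(BJ)/def2-SVP in the gas phase. The separated molecules show a reaction energy of 11.7 kcal/mol in electronic energy between the separate, relaxed molecules of the two sides at ωB97M-V/def2-TZVP//B3LYP-D3(BJ)/def2-SVP in the gas phase. On the reaction energy, the blind forecast of 9.0 kcal/mol for the reaction energy in electronic energy between the separate, relaxed molecules of the two sides at ωB97M-V/def2-TZVP//B3LYP-D3(BJ)/def2-SVP in the gas phase was 2.7 kcal/mol too low.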